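The bonds at stake in `COc1ccc([C:5]2=[C:9](C)[C:7](=O)[C:2](=[O:1])[N:8]2C)cc1>>COc1ccc(/[C:5]([C:9](C)=[C:7]=O)=[N:8]\C)cc1.[C-:2]#[O+:1]` are N8-C2 and C2-C7, which break, and four others that change order: N8-C5, C2-O1, C7-C9 and C9-C5. The step drawn here, read from left to right, is a loss of carbon monoxide from a pyrrole-2,3-dione to an imidoylketene. No new bond forms between atoms that were apart in the reactant.

The reactant is a five-membered ring that runs N8, C2, C7, C9, C5 and closes from C5 back to N8. N8 is the ring nitrogen and carries a methyl group. C2 is an amide carbon: it carries the carbonyl oxygen O1 and sits between N8 and C7. C7 carries a second carbonyl oxygen, and C2 and C7 are two carbonyl carbons bonded directly to each other. C9 carries a methyl group and C5 a para-methoxyphenyl group, and these two carbons share the ring's one carbon-carbon double bond.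

C2 is the ring atom that leaves. Both of its ring bonds, N8-C2 and C2-C7, break, and it goes off with O1 as a free diatomic molecule, in which C2-O1 rises to a triple bond, drawn with a formal negative charge on C2 and a formal positive charge on O1. The ring is gone, and an open chain of N8, C5, C9 and C7 remains. In that chain N8-C5 rises to a double bond, which gives an imine with the methyl group on N8 and the aryl group on C5. C9-C5 drops to a single bond and C7-C9 rises to a double bond: C9, with its methyl group, and C7, with its oxygen, now form a ketene.

Electronic energies in the gas phase, barriers from the reactant at its lowest located minimum; both levels on geometries from B3LYP-D3(BJ)/def2-SVP. 51.3 kcal/mol at B3LYP-D3(BJ)/def2-SVP, 48.3 kcal/mol at ωB97M-V/def2-TZVP: this step's barrier moves by -3.0 kcal/mol between the two. That move has a median of -2.6 kcal/mol in its class (84 steps computed alike) and runs from -3.9 kcal/mol to -1.6 kcal/mol in eight of ten: this step lies inside that span. The barrier at B3LYP-D3(BJ)/def2-SVP with the class's median added came within 1.3 kcal/mol of the barrier at ωB97M-V/def2-TZVP in eight of ten or more of these steps: allow for as much on a next step of the class. For this step the sum is 48.7 kcal/mol and the barrier at ωB97M-V/def2-TZVP 48.3 kcal/mol: 0.4 kcal/mol apart, within the allowance.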